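In `CC[S@:9](=O)COC.C[C:4](=[O:2])[O:1][OH:3]>>CC[S@:9](=O)(COC)=[O:3].C[C:4]([OH:2])=[O:1]`, S9-O3 and H3-O2 have to be made, and O3-O1 and O3-H3 have to be broken. The step drawn here, read from left to right, is an oxidation of a sulfoxide to a sulfone by a peracid. The barrier is computed for the neutral sulfoxide and the neutral peracid in the gas phase, so it gives no rate, and this step alone does not show how a sulfoxide compares with its sulfide. Start at the sulfoxide: S9 carries an ethyl group, its oxygen and a methoxymethyl group, whose methylene joins S9 to the ether oxygen, and S9 is drawn as a stereocentre. The peracid is peracetic acid: C4 bears a methyl group, a double bond to O2 and a single bond to O1, and the peroxide link runs from O1 to O3, which carries H3. The oxygen that passes to S9 is O3, the end of the peroxide link, and H3 passes to the carbonyl oxygen O2. C4-O2 drops to a single bond and O1-C4 rises to a double bond. The products are the sulfone, with two doubly bound oxygens on S9, and acetic acid, with O1 as its carbonyl oxygen and O2 with the former H3 as its hydroxyl group on C4. On geometries from B3LYP-D3(BJ)/def2-SVP throughout: electronic energies in the gas phase, with barriers from the separated molecules. From B3LYP-D3(BJ)/def2-SVP to B3LYP-D3(BJ)/def2-TZVP this step's barrier goes from 4.2 kcal/mol to 5.8 kcal/mol: by +1.6 kcal/mol. That move has a median of +1.0 kcal/mol in its class (44 steps computed alike) and runs from +0.3 kcal/mol to +1.9 kcal/mol in eight of ten: this step lies inside that span. For a next step of this class computed alike, add the class's median to its barrier at B3LYP-D3(BJ)/def2-SVP and allow 0.9 kcal/mol either way for the barrier at B3LYP-D3(BJ)/def2-TZVP: in the class itself that held for eight of ten or more of the steps. This step's own barriers, 4.2 kcal/mol at B3LYP-D3(BJ)/def2-SVP and 5.8 kcal/mol at B3LYP-D3(BJ)/def2-TZVP, differ by 1.6 kcal/mol; adding the median gives 5.2 kcal/mol and leaves 0.6 kcal/mol: within the allowance. This step does not belong to the 44 steps counted.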